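In `c1cc(-c2cc[c:3]([N+:5]#[C-:2])cc2)co1>>c1cc(-c2cc[c:3]([C:2]#[N:5])cc2)co1`, the bond C3-C2 has to be made and the bond C3-N5 has to be broken. As drawn, from left to right, this step is a rearrangement of an isocyanide to a nitrile.

Look at the reactant, `[C-:2]#[N+:5][c:3]1ccc(-c2ccoc2)cc1`. What is it built from? You have a benzene ring with two substituents, para to each other. One is a furan ring, five-membered, with four carbons and one oxygen. It is joined to the benzene ring through a beta carbon, a furan carbon with no bond to the oxygen. The other substituent is the isocyano group, on C3.

Which atom of that group holds on to the ring? N5 does. So C3 bears N5, and it has two ring carbons as its other neighbours and no hydrogen. N5 is joined to C2 by a triple bond, and C2 is the terminal atom, bonded to nothing else. The formal charges as drawn are plus on N5 and minus on C2, and the molecule as a whole is neutral.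

What about that triple bond? It stands on both sides of the arrow between the same two atoms, N5 and C2, so it is not among the changes. Neither ring has a bond that changes either. And how many molecules take part? One on the left and one on the right, made of the same atoms.

The product is `[N:5]#[C:2][c:3]1ccc(-c2ccoc2)cc1`. What is new in it? C3 now bears C2, N5 is the terminal atom, and the formal charges are gone.

B3LYP-D3(BJ)/def2-SVP, gas phase, for energies, geometries and harmonic frequencies alike; in this class one molecule passes through the saddle point, and both barriers count from the reactant at its lowest located minimum. Vibrations keep half a quantum each even at absolute zero: the zero-point energy; its change on the way to the saddle point goes into the barrier. This reaction's barrier: 41.9 kcal/mol in electronic energy, 40.2 kcal/mol with zero-point energy; the correction is -1.7 kcal/mol. 192 reactions counted for the class: a median correction of -1.6 kcal/mol, four in five between -1.8 kcal/mol and -1.6 kcal/mol. For a further reaction of the class: its electronic barrier less 1.6 kcal/mol, margin 0.2 kcal/mol: enough in at least four of five counted reactions. For this reaction the median correction gives 40.3 kcal/mol, the computed barrier 40.2 kcal/mol: a gap of 0.1 kcal/mol, inside the margin.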